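`CC[n:5]1[n:7][c:8](C(C)C)[o:1][c:4]1=O`

Watch C8-O1 and N5-C4 as you read this reaction: `CC[n:5]1[n:7][c:8](C(C)C)[o:1][c:4]1=O>>CC[N-:5][N+:7]#[C:8]C(C)C.O=[C:4]=[O:1]`. As drawn, from left to right, this step is a loss of carbon dioxide from a 1,3,4-oxadiazol-2(3H)-one to a nitrile imine.

What do you have on the left? One molecule, `CC[n:5]1[n:7][c:8](C(C)C)[o:1][c:4]1=O`, built on a five-membered ring. Its ring atoms run O1, C4, N5, N7, C8 and back to O1, and C4 carries a carbonyl oxygen outside the ring. And on the right? Two molecules: the open chain `CC[N-][N+]#CC(C)C` and carbon dioxide, `O=C=O`.

Which bonds are gone? C8-O1 and N5-C4 both break, and the ring is opened at these two places. Which bonds are new? The step joins no two atoms that stand apart on the left, and none forms. What becomes of the bonds between the reacting atoms that remain? C4-O1 rises to a double bond, and C4 now sits in carbon dioxide with a double bond to O1 and another to the carbonyl oxygen. C8-N7, a double bond in the drawn ring, is a triple bond in the chain.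

What sits at the reacting atoms? N5 bears an ethyl group and C8 an isopropyl group. The left side has no formal charges; in the chain, N5 is drawn with a minus charge and N7 with a plus charge.

Energies, geometries and harmonic frequencies alike come from B3LYP-D3(BJ)/def2-SVP, gas phase; the class is one in which one molecule becomes two; each reaction energy is the difference between the separate, relaxed molecules of the two sides: what the product side has, less what the reactant side has; free energies are for ideal gases at 298.15 K, each species at 1 atm. The correction of this step is -16.2 kcal/mol: its reaction energy is 50.7 kcal/mol in electronic energy and 34.5 kcal/mol in free energy. -13.6 kcal/mol is the entropy term by itself: splitting one molecule into two trades vibration for translation and rotation; the rest of the correction, -2.6 kcal/mol, is zero-point energy and thermal enthalpy. Taking every class together, over 8,144 computed steps in which one molecule becomes two, none larger than 24 non-hydrogen atoms, the correction has a median of -15.1 kcal/mol, and four in five lie between -17.1 kcal/mol and -13.3 kcal/mol; for a similar step of a class not counted here: take 15.1 kcal/mol off its electronic reaction energy; margin 2.0 kcal/mol. That margin comes from the steps counted, most of which lose a small molecule, and does not hold for every class: many steps that split a molecule take off about 18 kcal/mol. Counting this class alone, 111 steps give a median correction of -16.4 kcal/mol, four in five between -16.9 kcal/mol and -15.7 kcal/mol; this step's own correction lies inside that range. The finer rule puts the reaction energy in free energy of a further step of the class at its electronic reaction energy less 16.4 kcal/mol, margin 0.7 kcal/mol, as far as that range reaches from the median; both margins are on the correction between the two kinds of energy, neither on the level's own error. On this step, by the count of molecules alone, 50.7 kcal/mol less 15.1 kcal/mol gives 35.6 kcal/mol, 1.1 kcal/mol from the computed 34.5 kcal/mol: inside the count's margin of 2.0 kcal/mol. By the class's rule the estimate is 50.7 kcal/mol less 16.4 kcal/mol, or 34.3 kcal/mol: a gap of 0.2 kcal/mol to the computed 34.5 kcal/mol, inside that rule's margin of 0.7 kcal/mol; of the two the class's rule lands nearer.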